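Groups around the reacting atoms in `c1cccc(c1[C:4](n1cncc1)=[CH2:9])NCc1ccc(cc1)Cl.C[CH:5]C>>C[CH:5](C)[CH2:9][C:4](c1ccccc1NCc1ccc(Cl)cc1)n1ccnc1`: C4 bears an aryl ring and an imidazole ring bonded through nitrogen, and C9 is a bare methylene end. The aryl ring has an amine nitrogen ortho to C4, and that nitrogen carries a chlorobenzyl group. C5 is the radical carbon of the isopropyl radical and bears two methyl groups.

The change drawn is an attack of a carbon radical at the methylene end of a vinyl arene.

One bond forms, C9-C5, and C9-C4 falls to a single bond. In the product the unpaired electron sits on C4.

The forecaster reasoned that the new radical on C4 would be stabilised by the aryl ring and the imidazole nitrogen. It expected a clearly exothermic step, so it pictured an early transition state with a long forming bond. The forecaster thought the ortho amino group would twist the aryl ring out of conjugation. It reasoned that the imidazole ring would have to rotate as well. The alkene should then behave like a styrene with no unusually low barrier. The forecaster also argued that this large substrate should bind the radical through dispersion. It expected part of that binding to be lost at the transition state, and that loss should add to the barrier.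

Now the geometry. The computation returns C9-C4 of length 1.33 Å at the start of the path. Then comes C9-C5 at 2.31 Å in the transition state, with a C9-C4 distance of 1.36 Å at the transition state. The forecast of 2.30 Å for C9-C5 lay 0.01 Å too short. The last structure has a C9-C5 length of 1.55 Å at the product end, with a C9-C4 distance of 1.49 Å in the path's last minimum.

How high is the climb? Gas-phase electronic energy is meant, measured from the partners' complex. Behind the energies and coordinates stands a neural network potential named OrbMol v2. The computation returns a barrier that comes to 4.6 kcal/mol. The blind forecast of 7.5 kcal/mol for the barrier turned out 2.9 kcal/mol too high. The energy balance of the step comes out as a -29.3 kcal/mol reaction energy between the path's two minima. The barrier counts from one conformer and arrangement of the partners, and a lower one is not ruled out. The potential imitates ωB97M-V/def2-TZVPD.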